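`C[C:8](=[O:6])/[C:2](c1ccncc1)=[C:3](/C)[CH3:5]`

The carbonyl carbon C8 carries a methyl group and O6, and it is joined to C2. C2 bears a pyridine ring and is doubly bonded to C3. C3 carries two methyl groups, and one of them is C5 with its hydrogen H5. The reaction as drawn is `C[C:8](=[O:6])/[C:2](c1ccncc1)=[C:3](/C)[CH3:5]>>C/[C:8]([OH:6])=[C:2](\c1ccncc1)[C:3](C)=[CH2:5]`. As drawn, from left to right, this step is a [1,5] sigmatropic shift of hydrogen from a methyl group, cis to the carbonyl group, to the oxygen of an enone or enal, giving a dienol.

H5 leaves C5 for O6, so H5-C5 breaks and H5-O6 forms. In the drawing, C5-C3 rises to a double bond, C3-C2 drops to a single bond, C2-C8 rises to a double bond and C8-O6 drops to a single bond.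

What could one foresee from these structures alone? The forecaster reasoned that the barrier would come from the passage of the hydrogen from carbon to oxygen while the pi system reorganizes. It thought the methyl hydrogens only weakly activated, and it expected slight help from the pyridine ring. The forecaster reasoned that H5-C5 would change before H5-O6 because it mistook the carbon-hydrogen bond for the weaker one, though by dissociation energy the dienol's oxygen-hydrogen bond is the weaker. The forecaster expected the dienol to be less stable than the ketone and to pull the transition state toward the product side. The forecaster concluded that the pericyclic nature would keep H5 roughly midway and the transition state central. The forecaster pictured no intermediate and a single concerted stage through one transition state.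

Now the path, from the reactant end. Unless the sentence names something else, read every energy as electronic energy at B3LYP-D3(BJ)/def2-SVP in the gas phase and every barrier as measured from the minimum at the reactant end of the path, and the bond orders are of Wiberg's kind, in the IAO basis. The atom to look at is H5: once 24% of the stretch of the path in which the bonds change lies behind, the electronic energy at B3LYP-D3(BJ)/def2-SVP in the gas phase has come to 18.4 kcal/mol above the minimum at the reactant end of the path; H5-O6 measures 1.55 Å (bond order 0.14), H5-C5 measures 1.14 Å (0.76).

Where does the transition state lie? The transition state lies at 43% of the stretch of the path in which the bonds change. The blind forecast that the transition state would be central holds: early or late is judged here by the bond orders: on average the two forming and breaking bonds have come 53% of their way at the transition state (early under 40%, late over 60%), which makes it central; the place on the way, in per cent of the stretch, is a second measure.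

How high is the barrier? The calculation gives a 30.0 kcal/mol barrier in electronic energy above the minimum at the reactant end of the path at ωB97M-V/def2-TZVP//B3LYP-D3(BJ)/def2-SVP in the gas phase. Beside it stands a 26.9 kcal/mol barrier in electronic energy above the minimum at the reactant end of the path at B3LYP-D3(BJ)/def2-SVP in the gas phase. The blind forecast of 34.0 kcal/mol for the barrier in electronic energy above the minimum at the reactant end of the path at B3LYP-D3(BJ)/def2-SVP in the gas phase was 7.1 kcal/mol too high.

Do H5-C5 and H5-O6 change together or one after the other? H5-C5 and H5-O6 are about equally far along at the transition state. H5-C5 reaches half of its change at 41% of the stretch of the path in which the bonds change, and H5-O6 reaches half of its change at 43% of that stretch. The blind forecast that H5-C5 would change before H5-O6 along the path stays open: the calculation does not settle it.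

And the shape of the whole path? The forecast that the path would run in one stage holds: along the path the bonds change in one stage.

The bond to look at now is H5-O6: once 74% of the stretch of the path in which the bonds change lies behind, the electronic energy at B3LYP-D3(BJ)/def2-SVP in the gas phase has come to 17.3 kcal/mol above the minimum at the reactant end of the path; H5-O6 measures 0.99 Å (bond order 0.72), H5-C5 measures 1.72 Å (0.11).

From the point at 74% of that stretch the energy has 8.0 kcal/mol yet to fall to the minimum at the product end of the path. The step has a reaction energy that comes to 9.3 kcal/mol in electronic energy between the minima at the two ends of the path at B3LYP-D3(BJ)/def2-SVP in the gas phase.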